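Notes on this step, for later: `C/[N+:5]([CH2-:6])=[CH:9]/c1ccccc1.Cl[C:7]#[CH:8]>>C[N:5]1[CH2:6][CH:8]=[C:7](Cl)[C@H:9]1c1ccccc1`.

The forecaster thought the electronic barrier should be low, with a strongly nucleophilic dipole meeting a small and accessible alkyne. The step drawn here, read from left to right, is a 1,3-dipolar cycloaddition of an azomethine ylide to an alkyne. Partner A is `[CH2-:6]/[N+:5](C)=[CH:9]\c1ccccc1`, which bears N5, C6 and C9, and partner B is `[CH:8]#[C:7]Cl`, which bears C7 and C8.

Reading the drawing: in partner A, N5 carries the formal plus charge and is bonded to C6, C9 and a methyl group, C6 carries the formal minus charge, and C9 bears the phenyl group. In partner B, C7 bears the chlorine and C8 the hydrogen, with a triple bond between them. Two bonds form, C9-C7 and C6-C8, and they close a five-membered ring of N5, C6, C8, C7 and C9. C9-N5 drops to a single bond and C7-C8 drops to a double bond in the product.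

The forecaster reasoned that joining two molecules would add an entropy penalty on top, and that this penalty would be the main free-energy cost. The forecaster expected C6 to lead the attack because it pictured that unsubstituted end as the most electron-rich. The C6-C8 bond should then form ahead of C9-C7, with C6-C8 already fairly short at the saddle point and C9-C7 still long. The forecaster concluded that a strongly exergonic step should have an early transition state.

Now the calculation. The level is ωB97M-V/def2-TZVP//B3LYP-D3(BJ)/def2-SVP in the gas phase, the energies are given in free energy (harmonic, 1 M) and a barrier is counted from the separated molecules, unless something else is named. The saddle point has a single imaginary frequency of 307i cm-1. The path runs in one stage. Across the whole step comes a -79.0 kcal/mol reaction energy in free energy (harmonic, 1 M) between the separate, relaxed molecules of the two sides at ωB97M-V/def2-TZVP//B3LYP-D3(BJ)/def2-SVP in the gas phase.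

And the height of the climb? With the saddle point and the minima on both sides kept as optimised at B3LYP-D3(BJ)/def2-SVP, the barrier in free energy (harmonic, 1 M) above the separated molecules in the gas phase comes to 9.0 kcal/mol at B3LYP-D3(BJ)/def2-SVP, 16.3 kcal/mol at B3LYP/6-31G(d), 7.8 kcal/mol at B3LYP-D3(BJ)/6-31G(d), 13.4 kcal/mol at ωB97X-D/def2-TZVP and 11.3 kcal/mol at ωB97M-V/def2-TZVP. The blind forecast of 21.0 kcal/mol for the barrier in free energy (harmonic, 1 M) above the separated molecules at ωB97M-V/def2-TZVP//B3LYP-D3(BJ)/def2-SVP in the gas phase came out 9.7 kcal/mol too high.

Next, the geometry of the saddle point. The optimised structure has C9-C7 measuring 2.56 Å at the transition state. The forecast of 2.50 Å for C9-C7 came out 0.06 Å too short, which counts as a hit. The second forming bond comes to C6-C8 measuring 2.50 Å. The forecast of 2.15 Å for C6-C8 came out 0.35 Å too short. At the other end of the path stand C9-C7 measuring 1.52 Å at the product end of the path and C6-C8 measuring 1.50 Å.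

What does each partner pay to reach that geometry? The electronic distortion energy of partner B at B3LYP-D3(BJ)/def2-SVP in the gas phase, 8.0 kcal/mol, is larger than that of partner A, 4.5 kcal/mol. Against that stands an electronic interaction energy of -13.8 kcal/mol between the two distorted partners at the transition state at B3LYP-D3(BJ)/def2-SVP in the gas phase.

Now the frontier orbitals. The gap from the HOMO of partner A to the LUMO of partner B at B3LYP-D3(BJ)/def2-SVP, 5.3 eV, is smaller than the gap from the HOMO of partner B to the LUMO of partner A at B3LYP-D3(BJ)/def2-SVP, 6.5 eV.

By bond order is meant the Wiberg bond order in the IAO basis, by charge the IAO charge, at B3LYP-D3(BJ)/def2-SVP. At the saddle point, partner A has given up 0.15 e of charge at the transition state, and partner B has taken up 0.15 e of charge at the transition state.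

How far along is the saddle point, then? The forming bonds stand at a bond order of 0.16 for C9-C7 at the transition state and a bond order of 0.20 for C6-C8. Among the bonds of the two partners, the same structure carries a bond order of 1.29 for C9-N5, a bond order of 1.36 for C6-N5 and a bond order of 2.61 for C7-C8. On average the two forming bonds stand at 17% of their change in bond order, with a synchronicity of 0.93 at the transition state. The blind forecast that the transition state would be early holds: this is an early transition state.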